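Which bonds change in the step `C/[N+:2]([CH2-:3])=[CH:9]\C#N.CS[C:1]#[C:4]C>>CS[C:1]1=[C:4](C)[CH2:3][N:2](C)[C@@H:9]1C#N`, and what barrier does the calculation give for it? In `[CH2-:3]/[N+:2](C)=[CH:9]/C#N`, N2 bears a formal positive charge and carries a methyl group, and C3, a methylene end with a formal negative charge, is bonded to it. N2 is double-bonded to C9, and C9 carries one hydrogen and a cyano group. In `C[C:4]#[C:1]SC`, C1 and C4 are joined by a triple bond; C1 carries a methylthio group and C4 a methyl group. As drawn, from left to right, this step is a 1,3-dipolar cycloaddition of an azomethine ylide to an alkyne. The ylide brings three atoms in a row to the reaction, C3, N2 and C9, with C3 and C9 as its two ends. The alkyne brings its two triple-bonded carbons, C1 and C4. The end with the cyano group meets the carbon with the methylthio group: the C9-C1 bond forms. The methylene end meets the carbon with the methyl group: the C3-C4 bond forms. Two new bonds form in the same step, and C1-C4 drops to a double bond. New in `CS[C:1]1=[C:4](C)[CH2:3][N:2](C)[C@@H:9]1C#N` is a five-membered ring of four carbons and one nitrogen. The formal charges on N2 and C3 are gone: N2 is now a neutral ring nitrogen with three single bonds, one of them to its methyl group, and C3 is a ring methylene. C9 now bears its hydrogen, its cyano group and a defined configuration as drawn, while C1 and C4 keep the methylthio and methyl groups on the ring's double bond. Barriers from the complex of the two partners, in electronic energy, in the gas phase, on geometries optimised at B3LYP-D3(BJ)/def2-SVP. From the separated molecules this step's barrier at B3LYP-D3(BJ)/def2-SVP reads -0.2 kcal/mol: the minus sign means that the saddle point lies below them; they first bind to a complex 6.4 kcal/mol below them, and from that complex the barriers here are counted. The depth of the complex is no sharp number here: in a double-zeta basis close partners borrow each other's basis functions, and that lowers both the complex and the transition state by a few kcal/mol against the separated molecules. Between B3LYP-D3(BJ)/def2-SVP and ωB97M-V/def2-TZVP this step's barrier moves by +1.2 kcal/mol: from 6.2 kcal/mol to 7.4 kcal/mol. Over 137 steps of the class, computed alike, that change has a median of +1.1 kcal/mol; its middle eight tenths run from 0.0 kcal/mol to +1.7 kcal/mol: this step lies inside that span. In eight of ten or more of these steps the class's median, added to the barrier at B3LYP-D3(BJ)/def2-SVP, gave the barrier at ωB97M-V/def2-TZVP to within 1.1 kcal/mol: on a next step of the class computed alike allow for that much. This step's own sum, 7.3 kcal/mol, misses its barrier at ωB97M-V/def2-TZVP by 0.1 kcal/mol: within the allowance; taken as it is, the barrier at B3LYP-D3(BJ)/def2-SVP misses that at ωB97M-V/def2-TZVP by 1.2 kcal/mol; this step is itself among the 137 steps counted.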